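The bonds to be made and broken are read from the labelled reaction `C[C:4](C)=[O+:1][O-:2].CC(=O)CC[SH:6]>>CC(=O)CC[S:6][C:4](C)(C)[O:1][OH:2]`. The step drawn here, read from left to right, is an addition of the S-H bond of a single thiol molecule across a carbonyl oxide, computed in the gas phase. Two bonds form, C4-S6 and O2-H6, and one breaks, S6-H6. In the carbonyl oxide `C[C:4](C)=[O+:1][O-:2]`, C4 carries two methyl groups and a double bond to O1; O1 bears a formal positive charge and is joined to the terminal oxygen O2, which bears a formal negative charge. The thiol `CC(=O)CC[SH:6]` is also a ketone: its carbonyl carbon has a methyl group on one side and, on the other, two methylene groups in a row that end at S6, the sulfur atom holding H6. The product side shows one molecule, `CC(=O)CC[S:6][C:4](C)(C)[O:1][OH:2]`, which has no formal charges. C4-O1 drops to a single bond, and C4 has four single bonds in the product, to its two methyl carbons, to O1 and to S6. S6 now links C4 to the methylene chain as a sulfide sulfur. H6 passes from S6 to O2, and the chain from C4 through O1 and O2 ends in a hydroperoxide group. Reaction energies are differences between the separate, relaxed molecules of the two sides; the comparison is of electronic energies in the gas phase; both levels are run on one set of geometries, from B3LYP-D3(BJ)/def2-SVP. For this step the calculation gives a reaction energy of -37.6 kcal/mol at B3LYP/def2-SVP and of -45.1 kcal/mol at B3LYP-D3(BJ)/def2-SVP; the shift is -7.5 kcal/mol. For this class (92 counted steps), shifts run from -9.9 kcal/mol to -7.4 kcal/mol in eight cases of ten, with a median of -8.5 kcal/mol; this step, one of those counted, lies inside that span. On a further step of the class, the estimate of the reaction energy at B3LYP-D3(BJ)/def2-SVP is the value at B3LYP/def2-SVP less 8.5 kcal/mol, allowing 1.4 kcal/mol (how far that span reaches from its median); such a margin covers the move from one level to the other and says nothing of the error left at the second. For this step the rule yields -37.6 kcal/mol less 8.5 kcal/mol, that is -46.1 kcal/mol, where B3LYP-D3(BJ)/def2-SVP gives -45.1 kcal/mol, a gap of 1.0 kcal/mol, inside the margin; taken over unchanged, the value at B3LYP/def2-SVP would lie 7.5 kcal/mol from the one at B3LYP-D3(BJ)/def2-SVP.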